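In `CCOC[CH2:3][N+:1]#[C-:4]>>CCOC[CH2:3][C:4]#[N:1]`, the reacting atoms are C3, N1 and C4, and the groups around them can be read off the left-hand side. C3 is a methylene carbon: it bears two hydrogens, a further methylene carbon and N1. That neighbouring methylene carbon carries the ether oxygen, which stands two bonds from C3, and the oxygen carries an ethyl group. None of the atoms of this ethoxyethyl chain beyond C3 is labelled, and none of its bonds is among those that change. N1 has two neighbours, C3 through a single bond and C4 through a triple bond, and it is drawn with a formal positive charge. C4 is a terminal carbon, bonded to N1 alone, and it is drawn with a formal negative charge. The two formal charges stand on adjacent atoms, and the reactant `[C-:4]#[N+:1][CH2:3]COCC` is neutral overall. As drawn, from left to right, this step is a rearrangement of an isocyanide to a nitrile. The drawn equation has one molecule on each side and no further reagent, and both sides hold the same atoms. Two bonds change, and C3 is an end of each of them. The C3-N1 bond breaks, and the C3-C4 bond forms. C3 keeps its two hydrogens and its methylene neighbour, and no bond to hydrogen is on the list of bonds that change. N1 and C4 are joined by a triple bond on both sides of the arrow. In the product, `CCOC[CH2:3][C:4]#[N:1]`, the new C3-C4 bond makes C4 the carbon of a cyano group: C4 bears C3 and N1, N1 is now the terminal atom, and neither atom carries a formal charge. From the ether oxygen, the chain now runs through three carbons to N1 at its end. Counted from the reactant at its lowest located minimum; in this class one molecule passes through the saddle point; all at B3LYP-D3(BJ)/def2-SVP, geometries and harmonic frequencies too, as an ideal gas at 298.15 K and 1 atm. A Gibbs free energy of activation adds to the electronic barrier the changes in zero-point energy, thermal enthalpy and, times minus the temperature, entropy. This reaction's barrier: 44.6 kcal/mol in electronic energy, 42.3 kcal/mol in free energy; the correction is -2.3 kcal/mol. By itself the entropy term is -0.4 kcal/mol: on one molecule's way to the saddle point, translation and nearly all rotation stay as they were. Four in five of 192 counted reactions of the class show a correction from -1.9 kcal/mol to -1.3 kcal/mol, median -1.5 kcal/mol; here it lies under that range. What to try on a further reaction of the class: take off 1.5 kcal/mol, allow a margin of 0.4 kcal/mol; at least four cases in five stayed inside that. 44.6 kcal/mol less 1.5 kcal/mol leaves 43.1 kcal/mol; computed: 42.3 kcal/mol; the gap, 0.8 kcal/mol, lies outside the margin.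

How often such an estimate holds was counted on some computed cases of the class; for further cases it may hold less often.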